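How high is the barrier when this sulfur-tipped compound adds to propene, and is it one number or several?

Here is the reaction as drawn: `CCOc1cccc([C:4]#[N+:3][S-:6])c1.C[CH:7]=[CH2:8]>>CCOc1cccc([C:4]2=[N:3][S:6][CH2:8][C@@H:7]2C)c1`. Take the left partner. C4 carries an aryl ring, and that ring bears an ethoxy group meta to C4. From C4 a triple bond runs to N3, and N3 is singly bonded to S6, the end of the chain. N3 carries a formal plus charge and S6 a formal minus charge. C4 has only two neighbours, N3 and a ring carbon, and S6 has only one, N3. The chain thus has two ends, C4 and S6, and these are the atoms that pick up new bonds in the product.

Now the right partner, propene. C7 carries the methyl group and one hydrogen, C8 carries two hydrogens, and a double bond joins them. Here too there are two ends, one with a substituent and one with none.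

Reading across the arrow tells which end meets which. C4-C7 forms, so the carbon with the methyl group ends up next to the carbon with the aryl group. S6-C8 forms, so the methylene end ends up bonded to sulfur. C7-C8 drops to a single bond, and C4-N3 is drawn as a triple bond on the left and a double bond on the right. The link between nitrogen and sulfur is drawn single on both sides.

The two partners have become one molecule. The product holds a five-membered ring of three carbons, one nitrogen and one sulfur, and nothing in it carries a formal charge as drawn. C7 is now a stereocentre with four different neighbours: the methyl group, a hydrogen, C4 and C8. The aryl ring and its ethoxy group stay on C4, and no bond of theirs changes on the drawing.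

No structure was relaxed in a solvent: each number there rests on single points at the gas-phase geometries and is set against the gas phase; energies are electronic, at B3LYP-D3(BJ)/def2-SVP, the barrier counted from the complex of the two partners; 0.5 kcal/mol or less counts as about the same.

The calculation finds a barrier of 13.3 kcal/mol in the gas phase for this addition.

In acetonitrile the conductor-like model raises the barrier by 1.2 kcal/mol and SMD raises it by 1.2 kcal/mol.

In toluene the conductor-like model raises the barrier by 0.6 kcal/mol and SMD raises it by 0.8 kcal/mol.

Acetonitrile leaves the barrier 0.6 kcal/mol above where toluene leaves it, both in the conductor-like model.

The charges are IAO charges.

The labelled atoms as drawn are C4, N3 and S6 in the chain and C7 and C8 of the propene double bond; C4-C7 and S6-C8 are the new bonds, C4-N3 goes from triple to double, and C7-C8 drops to a single bond.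

The labelled atoms bear about as much charge, whatever its sign, at the transition state as at the reactant end of the path.

In every 100 steps computed alike whose labelled atoms bear about as much charge, signs aside, at the transition state, acetonitrile in the conductor-like model lowers the barrier in 46, raises it in 18 and leaves it about the same in 36: this step belongs to the 18 with the higher barrier; in SMD acetonitrile raises this step's barrier.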